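Two drawings to start with: the first reaction is `C[C:2](C(N)[CH2:10][OH:5])=[O:16]>>C[CH:2](C(N)[CH:10]=[O:5])[OH:16]`, and the second reaction is `[H]/[N:8]=[C:9](/[C:11]#[N:1])[O:3][CH:6]=O>>O=[CH:6][N+:1]#[C:11][C+:9]([NH-:8])[O-:3]`.

Take the first reaction and read it the way I read any scheme, by asking what goes in and which atoms change partners. One molecule goes in, with no reagent beside it on the arrow. It is a short open chain: a methyl ketone at one end, a primary alcohol at the other, and between them a carbon that carries an amino group. C2 is the ketone carbon and O16 is its oxygen. C10 is the alcohol carbon and O5 is its oxygen. Two hydrogens matter here: H10 on C10 and H5 on O5. Both of them travel across the molecule. H10 ends up on C2 and H5 ends up on O16. That gives two new bonds, C2-H10 and O16-H5, and two that break, C10-H10 and O5-H5. The heavy atoms stay on the same chain, yet two of their bonds change as well: C10-O5 rises to a double bond, and C2-O16 drops to a single bond. Count the hydrogens on C10: two at the start, one at the end. C2 goes from none to one. At the transition state the reacting atoms form a ring of six: C2, H10, C10, O5, H5 and O16. Now look at what comes out. Where the start had a ketone at C2, the end has a secondary alcohol; where the start had a primary alcohol at C10, the end has an aldehyde. The methyl group, the amino group and the carbon chain come through untouched. To me that is a redox swap inside one molecule: the alcohol end hands two hydrogens to the ketone end. Each barrier is counted from the minimum at the reactant end of the path; all stand at ωB97M-V/def2-TZVP on geometries from B3LYP-D3(BJ)/def2-SVP in the gas phase. Zero-point and thermal terms come from a frequency calculation at B3LYP-D3(BJ)/def2-SVP, at 298.15 K. The barrier of the first reaction, kind by kind, in kcal/mol: 55.5 (electronic energy), 51.1 (with zero-point energy), 50.4 (enthalpy), 52.4 (free energy, harmonic, 1 atm), 52.0 (free energy, low modes after Grimme, 1 M).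

Now the second reaction, and a different-looking molecule, again alone on the arrow. Nothing of the groups in the earlier drawing comes back here. C9 is the hub. It carries a double bond to N8, a cyano group made of C11 and N1, and a single bond to O3. N8 holds one hydrogen. O3 runs on to C6, a formyl carbon that has its own hydrogen and a doubly bound oxygen, and that makes the O3 end a formate ester. What changes is where the formyl group sits. O3-C6 breaks and C6-N1 forms, so the formyl group walks from O3 over to the far end of the cyano group. That is one bond formed and one broken. N8-C9 drops to a single bond. C9-O3 is drawn single on both sides of the arrow and C11-N1 is drawn triple on both sides, and I leave those two as drawn. Read along the product, the new chain runs from the formyl oxygen through C6, N1 and C11 to C9, and C9 ends up with N8 and O3 as its two other neighbours. The drawn product looks odd to a synthetic eye. N1 and C9 carry plus charges, N8 and O3 carry minus charges, and the start has no formal charges at all. Those four charges are what is there at the end that was not there at the start, along with the new link from the formyl group to nitrogen. The hydrogens on N8 and C6 stay on their atoms. From electronic energy to free energy, the second reaction's barrier in kcal/mol reads 54.9 (electronic energy), 52.6 (zero-point energy added), 52.5 (enthalpy), 53.2 (free energy, harmonic, 1 atm), 53.0 (free energy, low modes after Grimme, 1 M).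

Each of the two arrows starts from a single molecule and ends at a single molecule. Moving the standard state from 1 atm to 1 M leaves both free-energy barriers as they are: in each reaction one species goes in and one saddle point comes out. What is left of the last step once the standard state is set aside, -0.4 in the first reaction and -0.2 kcal/mol in the second, is the low modes' treatment after Grimme.

Back to the drawings, and to what the two have in common. Both are rearrangements: every atom on the left of the arrow is on the right of it. Each drawing has seven heavy atoms, and neither holds a ring. Neither carries a net charge, at either end of the arrow. Each also has a carbon-oxygen double bond on both sides, though in the first reaction it sits at a new place. Now the contrasts. The first reaction moves two hydrogens, and the second moves a formyl group, a carbon with its oxygen and hydrogen attached. The first has two bonds forming and two breaking; the second has one of each. The first keeps every link between heavy atoms, and the second cuts one such link and makes another. The first starts and ends without formal charges; the second ends with four. Their groups have little in common to my eye: ketone, alcohol and amine on one side, imine, nitrile and formate on the other. Counting bonds to hydrogen off the two reactants gives nine in the first and two in the second. With the two drawings side by side, one or more of the bonds that form or break in the first reaction end at a hydrogen atom, in the second reaction none does; both start from one molecule and end as one; the two are paired because their electronic barriers lie within 5.0 kcal/mol, their heavy atoms within three, they share no molecule and are not of one class. The two barriers lie within 1.0 kcal/mol of each other at both ends of the series, in electronic energy and in free energy (low modes after Grimme, 1 M). Zero-point energy gives -2.1, the step to enthalpy -0.6, the step to free energy +1.3 and the last step -0.2 kcal/mol to the first reaction's barrier less the second's: in sum -1.6 kcal/mol, from +0.6 kcal/mol in electronic energy to -1.0 kcal/mol in free energy (low modes after Grimme, 1 M); a plus raises the first reaction's barrier against the second's. Of the four steps zero-point energy moves the gap most; that step leads in 74 of every 100 pairs of this kind (a hydrogen at the changing bonds in one reaction alone; both from one molecule to one) drawn as this one is, computed alike, in which one step leads at all; zero-point energy and the step to free energy pull against each other. Zero-point energy shifts the first reaction's barrier by -4.4 and the second reaction's by -2.3 kcal/mol; 2.1 kcal/mol lies between the two steps, and the lower one is the first reaction's. C10-H10 sits at the alcohol end of the chain as drawn, on the carbon that also holds O5. In the calculation, above 2,500 cm-1 the first reaction has nine modes in the reactant and seven at the saddle point, the second two and two; in both the first count equals the number of bonds to hydrogen atoms; C10-H10 and O5-H5, the two bonds to hydrogen that break in the first reaction, stand beside two such modes that are missing at its saddle point; the second reaction has no bond to hydrogen that breaks and keeps every such mode. Split into the stretches of the bonds to hydrogen and everything else, of the two zero-point steps the modes above 2,500 cm-1 give -9.5 in the first reaction and +0.3 kcal/mol in the second, 9.8 kcal/mol apart, the lower in the first reaction; all other modes together give +5.1 in the first and -2.6 kcal/mol in the second. For our pair, with two hydrogens moving in the first reaction, as in 79 of 100 pairs of this kind, the reaction with a hydrogen among the atoms whose bonds form or break has the lower zero-point step; this share is counted over all pairs of the kind, and asks only which zero-point step is the lower. The modes above 2,500 cm-1 are the stretches of the bonds to hydrogen; in the first reaction the two bonds to hydrogen that break have no such stretch at the saddle point, and these stretches' zero-point energy comes off the barrier; the modes above 2,500 cm-1 put 9.8 kcal/mol between the two zero-point steps, and all other modes together take back 7.7 kcal/mol of it.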